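The difluoromethyl member: `FC(F)[C@@H:2]1[CH:9]=[CH:5][CH2:4]1>>FC(F)/[CH:2]=[CH:9]/[CH:5]=[CH2:4]`. The benzyl member: `c1ccc(C[C@H:2]2[CH:9]=[CH:5][CH2:4]2)cc1>>c1ccc(C/[CH:2]=[CH:9]/[CH:5]=[CH2:4])cc1`.

The two reactions drawn here belong to one class: read from left to right, each is an electrocyclic ring opening of a cyclobutene.

Single change between the two: the group on C2, difluoromethyl in the difluoromethyl member, benzyl in the benzyl member. Everything else in the drawings is the same. Each reactant is a cyclobutene, a four-membered carbon ring with one ring double bond and one substituent. Going round that ring: C2 carries the group, C9 and C5 are the two alkene carbons, C4 is a ring methylene, and C4 closes back onto C2. The same bonds change in both reactions: C2-C4 breaks, and no new pair of atoms gets joined. In the same step C2-C9 rises to a double bond, C5-C4 rises to a double bond, and C9-C5 drops to a single bond. The group sits directly on a reacting atom, C2, one end of the breaking bond. In the difluoromethyl member, the carbon attached to C2 carries two fluorines and one hydrogen. In the benzyl member, the carbon attached to C2 is a methylene carrying a phenyl ring. Each product is an open-chain conjugated diene, its chain running C2, C9, C5, C4, with C4 as a terminal methylene, the C2-C9 double bond drawn trans, and the group still on C2.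

Gaps of 1.0 kcal/mol or less are left uncalled; the energies in both media rest on the geometries optimised in the gas phase; the numbers compared are electronic energies at B3LYP-D3(BJ)/def2-SVP; both members' barriers are counted from the reactant at its lowest located minimum.

In the gas phase, the difluoromethyl member has a barrier of 35.7 kcal/mol and the benzyl member one of 33.4 kcal/mol; the benzyl member's is the lower by 2.3 kcal/mol.

In a conductor-like polarizable continuum model of acetonitrile the barrier is 35.5 kcal/mol for the difluoromethyl member and 33.0 kcal/mol for the benzyl member; the gap is 2.5 kcal/mol, and the lower barrier is the benzyl member's.

With the change of medium the difluoromethyl member's barrier moves by -0.2 kcal/mol and the benzyl member's by -0.4 kcal/mol; with its sign, as the benzyl member's barrier less the difluoromethyl member's, the gap reads -2.3 kcal/mol and then -2.5 kcal/mol: a move of 0.2 kcal/mol.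

Taking the counted pairs of the class together, 177 pairs of 120 reactions, a barrier's move has a median size of 0.2 kcal/mol, a gap's move one of 0.2 kcal/mol, and eight of ten gaps move by no more than 0.4 kcal/mol; of the 110 pairs whose gap is called in the gas phase, the order is kept in the conductor-like model of acetonitrile by 108, turned round by none and too close to call for 2; the count holds this pair too.

Where a further pair of the class comes in, carry the gap over from the gas phase to the conductor-like model of acetonitrile unchanged and allow 0.4 kcal/mol, which covers eight cases of ten; a single barrier moves no further here than a gap: 0.2 kcal/mol in the median against 0.2 kcal/mol; these numbers are on the change of medium alone, not on how true the continuum model is.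

Here the gap moves by 0.2 kcal/mol and so lies within the 0.4 kcal/mol that eight of ten keep; the benzyl member has the lower barrier in the gas phase and in the conductor-like model of acetonitrile alike: the order holds.

How often such an estimate holds was counted on some computed cases of the class; for further cases it may hold less often.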